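In `COC(=O)[c:2]1[n:5][n:9][cH:8][n:1][n:10]1`, the ester group sits on C2 and a hydrogen sits on C8, and these two carbons stand opposite each other in a six-membered ring with four nitrogens. In `[CH:3]#[C:4]B(OC)OC`, a boron carrying two methoxy groups sits on C4, and C3 carries a hydrogen. The step is drawn as `COC(=O)[c:2]1[n:5][n:9][cH:8][n:1][n:10]1.COB(OC)[C:4]#[CH:3]>>COB(OC)[C:4]1=[CH:3][C@@:2]2(C(=O)OC)[N:5]=[N:9][C@@H:8]1[N:1]=[N:10]2`. As drawn, from left to right, this step is a Diels-Alder reaction of an azine with an alkyne. C2-C3 and C8-C4 form as new bonds, and N5-N9 and N10-N1 rise to double bonds.

From the structures, the ester group on C2 would lower the empty pi orbital of the ring and make the ring a reactive partner. The empty p orbital on boron should pull electron density from the triple bond and raise the barrier, and the oxygens on boron should temper that effect. The forecaster concluded that the barrier would stand above those of the most reactive cases but would stay accessible. The forecaster reasoned that the adduct would trade the stabilization of the ring and one pi bond of the alkyne for two new carbon-carbon sigma bonds. The forecaster judged that stabilization to be weak and expected a strongly exothermic step.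

Unless something else is named, an energy here is an electronic energy at ωB97M-V/def2-TZVP on geometries from B3LYP-D3(BJ)/def2-SVP in the gas phase and a barrier is counted from the separated molecules. The calculation arrives at a barrier that comes to 12.2 kcal/mol in electronic energy above the separated molecules at ωB97M-V/def2-TZVP//B3LYP-D3(BJ)/def2-SVP in the gas phase. The blind forecast of 19.0 kcal/mol for the barrier in electronic energy above the separated molecules at ωB97M-V/def2-TZVP//B3LYP-D3(BJ)/def2-SVP in the gas phase came out 6.8 kcal/mol too high.

This is the bottom rung of a ladder of energies. The next rung holds a barrier that comes to 13.2 kcal/mol in electronic energy with zero-point energy above the separated molecules at ωB97M-V/def2-TZVP//B3LYP-D3(BJ)/def2-SVP in the gas phase. Above it stands a barrier that comes to 12.6 kcal/mol in enthalpy above the separated molecules at ωB97M-V/def2-TZVP//B3LYP-D3(BJ)/def2-SVP in the gas phase. The following rung brings a barrier that comes to 26.8 kcal/mol in free energy (harmonic, 1 atm) above the separated molecules at ωB97M-V/def2-TZVP//B3LYP-D3(BJ)/def2-SVP in the gas phase. The treatment of low modes after Grimme places the entropy of each vibration between that of a harmonic oscillator and that of a free rotor, the closer to the rotor the softer the vibration, while zero-point energy and enthalpy stay harmonic. That treatment yields a barrier that comes to 27.7 kcal/mol in free energy (low modes after Grimme, 1 atm) above the separated molecules at ωB97M-V/def2-TZVP//B3LYP-D3(BJ)/def2-SVP in the gas phase. The other standard state leads to a barrier that comes to 24.9 kcal/mol in free energy (harmonic, 1 M) above the separated molecules at ωB97M-V/def2-TZVP//B3LYP-D3(BJ)/def2-SVP in the gas phase. Its pairing with low modes after Grimme brings a barrier that comes to 25.8 kcal/mol in free energy (low modes after Grimme, 1 M) above the separated molecules at ωB97M-V/def2-TZVP//B3LYP-D3(BJ)/def2-SVP in the gas phase.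

The level of theory is the next thing to vary. Keeping the structures of the saddle point and of the minima on both sides as B3LYP-D3(BJ)/def2-SVP gave them, the barrier in electronic energy above the separated molecules in the gas phase is 7.4 kcal/mol at B3LYP-D3(BJ)/def2-SVP, 16.4 kcal/mol at B3LYP/6-31G(d), 6.6 kcal/mol at B3LYP-D3(BJ)/6-31G(d) and 12.2 kcal/mol at ωB97M-V/def2-TZVP. Two of these values can be read against the level of the geometries. There, in electronic energy in the gas phase, the change from B3LYP-D3(BJ)/def2-SVP to B3LYP/6-31G(d)//B3LYP-D3(BJ)/def2-SVP raises the barrier, counted from the separated molecules, by 9.0 kcal/mol. Next, in electronic energy in the gas phase, the change from B3LYP-D3(BJ)/def2-SVP to B3LYP-D3(BJ)/6-31G(d)//B3LYP-D3(BJ)/def2-SVP moves the barrier, counted from the separated molecules, by 0.8 kcal/mol: the two values count as about the same.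

Continuum media come last. The barrier, counted from the separated molecules, rises by 4.8 kcal/mol on the way from the gas phase into a conductor-like polarizable continuum model of acetonitrile, at B3LYP-D3(BJ)/def2-SVP, in electronic energy. With a change of model, the barrier, counted from the separated molecules, rises by 6.4 kcal/mol on the way from the gas phase into the SMD (solvation model based on density) continuum model of acetonitrile, at B3LYP-D3(BJ)/def2-SVP, in electronic energy. For the other medium, the barrier, counted from the separated molecules, rises by 2.7 kcal/mol on the way from the gas phase into a conductor-like polarizable continuum model of toluene, at B3LYP-D3(BJ)/def2-SVP, in electronic energy. With a change of model there too, the barrier, counted from the separated molecules, rises by 4.7 kcal/mol on the way from the gas phase into the SMD (solvation model based on density) continuum model of toluene, at B3LYP-D3(BJ)/def2-SVP, in electronic energy.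

The step leads to the adduct `COB(OC)C1=C[C@]2(C(=O)OC)N=N[C@H]1N=N2`. The step has a -33.3 kcal/mol reaction energy in electronic energy between the minima at the two ends of the path at ωB97M-V/def2-TZVP//B3LYP-D3(BJ)/def2-SVP in the gas phase. It also has a -31.3 kcal/mol reaction energy in electronic energy between the minima at the two ends of the path at B3LYP-D3(BJ)/def2-SVP in the gas phase. The calculation adds a -41.4 kcal/mol reaction energy in electronic energy between the separate, relaxed molecules of the two sides at ωB97M-V/def2-TZVP//B3LYP-D3(BJ)/def2-SVP in the gas phase. The blind forecast of -32.0 kcal/mol for the reaction energy in electronic energy between the separate, relaxed molecules of the two sides at ωB97M-V/def2-TZVP//B3LYP-D3(BJ)/def2-SVP in the gas phase came out 9.4 kcal/mol too high.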